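Question: which bonds have to be made and broken in `C[n:6]1[n:3][n:5][c:8](-c2ccccc2-c2cccc(F)c2)[n:1]1>>C[N-:6][N+:1]#[C:8]c1ccccc1-c1cccc(F)c1.[N:3]#[N:5]`, and what does the barrier of this step say for a next step of its class?

As drawn, from left to right, this step is a loss of dinitrogen from a 2,5-disubstituted tetrazole to a nitrile imine.

C8-N5 and N6-N3 have to be broken, and no bond has to be made between atoms that were apart. The reactant `C[n:6]1[n:3][n:5][c:8](-c2ccccc2-c2cccc(F)c2)[n:1]1` holds a five-membered ring of four nitrogen atoms and one carbon atom, linked in the order N6, N3, N5, C8, N1 and back to N6. It is drawn with no formal charge. N6 carries the methyl group, and N3, N5 and N1 carry no substituent. C8 carries the aryl group: a benzene ring joined to C8 through one of its carbon atoms, with a second benzene ring on the ortho carbon next to that junction. This second ring bears one fluorine atom, meta to the bond between the two rings. None of the bonds in the two outer rings changes. N3 and N5 are bonded to each other, and the two bonds to be broken lie on either side of this pair, so N3 and N5 leave the ring as one unit. N1 stays bonded to both N6 and C8.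

One reactant gives two products, and the five-membered ring is gone. N3-N5 is now the triple bond of dinitrogen, `N#N`. In the open chain of `C[N-:6][N+:1]#[C:8]c1ccccc1-c1cccc(F)c1`, C8-N1 is drawn as a triple bond, C8 keeps the aryl group, N1 bears the formal positive charge, and N6, still holding the methyl group, bears the formal negative charge.

Barriers from the reactant at its lowest located minimum, in electronic energy, in the gas phase, on geometries optimised at B3LYP-D3(BJ)/def2-SVP. From B3LYP/def2-SVP to B3LYP-D3(BJ)/def2-SVP this step's barrier goes from 42.5 kcal/mol to 41.9 kcal/mol: by -0.6 kcal/mol. Among the 171 steps of its class computed alike the median move is -0.1 kcal/mol; between -0.6 kcal/mol and +0.2 kcal/mol lie eight of ten: this step lies at the lower edge of that span. The class's median move, -0.1 kcal/mol, is small: what counts on a next step of this class computed alike is the allowance: the barrier at B3LYP/def2-SVP with the median added came within 0.5 kcal/mol of the barrier at B3LYP-D3(BJ)/def2-SVP in eight of ten or more of these steps. This step's own sum, 42.4 kcal/mol, misses its barrier at B3LYP-D3(BJ)/def2-SVP by 0.5 kcal/mol: within the allowance; without the median added the miss is 0.6 kcal/mol; this step is itself among the 171 steps counted.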